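I start from the drawing: `COC(=O)[C:2]1=[CH:7][C@H:9]2[C@H](C)[C@H](Cl)[C@@H:8]1[O:1][C:6]2=O>>COC(=O)[C:2]1=[CH:8][C@@H](Cl)[C@@H](C)[CH:9]=[CH:7]1.O=[C:6]=[O:1]`.

The forecaster pictured the lactone bridge leaving as carbon dioxide.

As drawn, from left to right, this step is a retro-Diels-Alder loss of carbon dioxide from the bicyclic adduct of a 2-pyrone and an alkene.

I read the atoms one at a time. The six-membered carbocycle runs from C2 to C7 to C9, then through the carbon with the methyl group and the carbon with the chloro group, to C8, and back to C2. The ester group sits on C2. C7 carries one hydrogen. C8 and C9 are the two bridgeheads. The bridge runs from C8 through O1 to the carbonyl carbon C6, and from C6 on to C9. The chloro group stands next to C8 and the methyl group next to C9. I commit to that reading.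

Now the changes as drawn. Two bonds break: C8-O1 and C9-C6. C2-C7 drops to a single bond. C9-C7 rises to a double bond. C2-C8 rises to a double bond. O1-C6 rises to a double bond. The right side holds two molecules: a ring with two double bonds and the ester group on C2, plus carbon dioxide.

Now I follow the forecaster, with no number in hand. The forecaster judged the bond to oxygen to be the weaker and more polarizable of the two. It reasoned that the ester group on C2 would assist that cleavage by accepting electron density as C2-C8 gained double-bond character, which is probably mistaken: the departing oxygen leaves C8 electron-poor, so an acceptor on C2 should if anything hinder the cleavage. The forecaster concluded that C8-O1 should be somewhat longer than C9-C6 at the transition state, with both well stretched.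

Next came the position of the transition state. It expected the release of a very stable small molecule to make the step strongly exergonic. That should pull the transition state toward the reactant side of the midpoint. The need to break two bonds and build a conjugated diene should keep it from being early. The forecaster concluded that the transition state would be central.

Last came the height. The forecaster reasoned that the gain from releasing a gas would only partly offset the cost of stretching two bonds. It guessed its barrier from that balance.

I turn to the calculation and take the two breaking bonds one at a time. The carbon-carbon bond comes up for checking. The calculation has C9-C6 measuring 1.53 Å at the reactant end of the path, then C9-C6 measuring 1.85 Å at the transition state. The forecast of 2.10 Å for C9-C6 was 0.25 Å too long.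

Now the carbon-oxygen bond. The optimised structure starts with C8-O1 measuring 1.44 Å at the reactant end of the path and reaches C8-O1 measuring 2.11 Å at the transition state. The forecast of 2.20 Å for C8-O1 was 0.09 Å too long, which counts as a hit.

Lengths give me one view of the saddle point. I want the bonding as well. Bond orders are Wiberg bond orders in the IAO basis and charges are IAO charges, at B3LYP-D3(BJ)/def2-SVP. For the breaking pair, the saddle point carries a C9-C6 bond order of 0.53 at the transition state and a C8-O1 bond order of 0.30. In the ring stand a C9-C7 bond order of 1.33, a C2-C8 bond order of 1.37 and a C7-C2 bond order of 1.36. On the departing fragment I read an O1-C6 bond order of 1.53.

How far has each breaking bond come? C9-C6 has made 44% of its change in bond order. C8-O1 has made 68% of its change in bond order. On average the two breaking bonds stand at 56% of their change in bond order. The blind forecast that the transition state would be central holds: this is a central transition state. At the transition state, C8-O1 is further along than C9-C6. The pair shows a synchronicity of 0.78 at the transition state. The path has a single stage.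

One atom of the bridge remains to check. O1 carries a charge of -0.33 e on O1 at the reactant end of the path, and then a charge of -0.41 e on O1 at the transition state.

I left the energies for the end. Barriers are counted from the minimum at the reactant end of the path; unless something else is named they are given in free energy (harmonic, 1 atm), in the gas phase, at ωB97M-V/def2-TZVP//B3LYP-D3(BJ)/def2-SVP. The overall balance of the step comes in as a reaction energy of -15.0 kcal/mol in free energy (harmonic, 1 atm) between the minima at the two ends of the path at ωB97M-V/def2-TZVP//B3LYP-D3(BJ)/def2-SVP in the gas phase. The climb to the saddle point comes out as a 36.9 kcal/mol barrier in free energy (harmonic, 1 atm) above the minimum at the reactant end of the path at ωB97M-V/def2-TZVP//B3LYP-D3(BJ)/def2-SVP in the gas phase. The blind forecast of 28.0 kcal/mol for the barrier in free energy (harmonic, 1 atm) above the minimum at the reactant end of the path at ωB97M-V/def2-TZVP//B3LYP-D3(BJ)/def2-SVP in the gas phase was 8.9 kcal/mol too low.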